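`CO[C@@:6]1(C(C)C)[CH:7]=[CH:3][C:2]1=O`

C2-C6 breaks. No pair of atoms acquires a new connection in this reaction, which is a ring opening with a single cleavage. In the same step, C2-C3 rises to a double bond, C7-C6 rises to a double bond, and C3-C7 drops to a single bond.

The reactant is `CO[C@@]1(C(C)C)C=CC1=O`, with the reacting atoms labelled in `CO[C@@:6]1(C(C)C)[CH:7]=[CH:3][C:2]1=O`. Its skeleton is a four-membered carbon ring that holds one ketone and one carbon-carbon double bond. Going round the ring, the carbonyl carbon C2 is attached to C3, C3 to C7, C7 to C6, and C6 back to C2. C2 carries the carbonyl oxygen and no other group. C3 and C7 each carry one hydrogen. C6 is the saturated ring atom and the one stereocentre of the molecule, and it bears two substituents: a methoxy group, attached through its oxygen, and an isopropyl group. Both of these groups therefore stand directly on a reacting atom, at one end of the bond that opens.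

The product is `CO/C(=C\C=C=O)C(C)C`, labelled `CO/[C:6](C(C)C)=[CH:7]\[CH:3]=[C:2]=O`, and it contains no ring. Its carbon chain runs from C2 through C3 and C7 to C6, with the oxygen on C2 at one terminus. C2 has just two neighbours in the product, its oxygen and C3. C3 and C7 each keep their hydrogen. The methoxy and isopropyl groups both remain on C6, which is no longer a stereocentre, as it now belongs to a double bond of defined geometry. As drawn, the methoxy group lies on the same side of that double bond as C3, and the isopropyl group lies on the opposite side.

35 reactions that we have computed ourselves make up a card of this reaction's class: each, as drawn, an electrocyclic ring opening of a cyclobutenone to a vinylketene, each with a path that joins its two ends; all of them lie outside the larger kinds of reactant in this class, and have an alkyl group as their varied group. At ωB97M-V/def2-TZVP//B3LYP-D3(BJ)/def2-SVP in the gas phase, all energies are electronic; a barrier counts from the minimum at the reactant end of the path. The card's median barrier is 31.8 kcal/mol, and eight of ten of its barriers lie between 25.5 kcal/mol and 37.3 kcal/mol. The card's test on itself: each member is left out in turn and given the median of the others; the mean absolute error is 3.9 kcal/mol, and 34% of the estimates lie within two kcal/mol. The card's estimate for this reaction, made without it, comes to 31.6 kcal/mol. The barrier from the calculation itself is 36.2 kcal/mol. That lies inside the span of the card's middle eight tenths. At 4.6 kcal/mol too low, the estimate's miss is larger than the card's mean error of 3.9 kcal/mol. At the saddle point, for C2-C6 the card's middle eight tenths run from 2.10 Å to 2.17 Å, the card's estimate is 2.12 Å, the calculated length 2.11 Å. Judged by how far the bond changes have come, the transition state is central.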